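Start with the drawing: `C[C:2](C)=[N+:7]=[N-:9].C/[CH:5]=[CH:4]/C1CCC1>>C[C:2]1(C)[N:7]=[N:9][C@@H:5](C)[C@@H:4]1C1CCC1`. The dipole `C[C:2](C)=[N+:7]=[N-:9]` carries two methyl groups on C2 and ends in N9. The alkene `C/[CH:5]=[CH:4]/C1CCC1` has a methyl group on C5 and a cyclobutyl ring on C4. In the second member, `C/[CH:5]=[CH:4]/C1OCCO1`, C4 instead carries a 1,3-dioxolan-2-yl ring, whose carbon attached to C4 bears two oxygens. Everything else stays as it was. Two bonds form, C2-C4 and N9-C5, and C4-C5 and C2-N7 each drop to a single bond. The product `C[C@@H]1N=NC(C)(C)[C@H]1C1CCC1` holds a new ring of five atoms. The changed group therefore sits directly on an atom that gains a bond.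

The forecaster reasoned that the two alkyl groups on C2 would make the dipole a donor toward the alkene. It reasoned that the cyclobutyl group would push weakly on the alkene, like any plain alkyl group. The forecaster expected the two oxygens of the other ring to pull electron density from C4. It judged the two ring groups comparable in size next to C4. The forecaster expected the 1,3-dioxolan-2-yl member to have the lower barrier, and it guessed a definite gap between the two.

Unless something else is named, an energy here is an electronic energy at ωB97M-V/def2-TZVP on geometries from B3LYP-D3(BJ)/def2-SVP in the gas phase and a barrier is counted from the separated molecules. On the direction of the change, the blind forecast that the 1,3-dioxolan-2-yl member would have the lower barrier holds: the barrier in electronic energy above the separated molecules at ωB97M-V/def2-TZVP//B3LYP-D3(BJ)/def2-SVP in the gas phase for the 1,3-dioxolan-2-yl member, 11.9 kcal/mol, is lower than that for the cyclobutyl member, 15.3 kcal/mol. The blind forecast of 2.0 kcal/mol for the gap by which the 1,3-dioxolan-2-yl member would lie below the other, both barriers taken in electronic energy above the separated molecules at ωB97M-V/def2-TZVP//B3LYP-D3(BJ)/def2-SVP in the gas phase, came out 1.4 kcal/mol too small, which counts as a hit. In the calculation, the barrier in electronic energy above the separated molecules at ωB97M-V/def2-TZVP//B3LYP-D3(BJ)/def2-SVP in the gas phase of the 1,3-dioxolan-2-yl member lies 3.4 kcal/mol below that of the cyclobutyl member.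

Now the two transition states, read bond by bond. The bond orders are of Wiberg's kind, in the IAO basis and the charges are IAO charges, at B3LYP-D3(BJ)/def2-SVP. The group stands on C4, the bond to ask about is C2-C4, and its partner across the ring is N9-C5. At the transition state of the cyclobutyl member, C2-C4 and N9-C5 are about equally far along, and C2-C4 and N9-C5 are about equally far along at the transition state of the 1,3-dioxolan-2-yl member. The two members are about the same in the C2-C4 distance, the N9-C5 distance, the charge on C2, the charge on N9 and the charge on C5, all at the transition state. The optimised structures also give C4 with a charge of -0.17 e at the transition state of the cyclobutyl member and C4 with a charge of -0.19 e at the transition state of the 1,3-dioxolan-2-yl member. As for the place of the saddle point on the path, the transition state is early in both members. At the product end of the step, the reaction energy in electronic energy between the separate, relaxed molecules of the two sides at ωB97M-V/def2-TZVP//B3LYP-D3(BJ)/def2-SVP in the gas phase for the cyclobutyl member, -43.6 kcal/mol, is higher than that for the 1,3-dioxolan-2-yl member, -46.1 kcal/mol. Finally, the barrier in electronic energy above the separated molecules at B3LYP-D3(BJ)/def2-SVP in the gas phase for the 1,3-dioxolan-2-yl member, 8.3 kcal/mol, is lower than that for the cyclobutyl member, 12.1 kcal/mol.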